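`O=c1o[cH:4][c:3](C(F)(F)F)[cH:2][cH:5]1.CC(C)(C)[C:7]#[CH:9]`

I start with the ring. C4 carries the ring oxygen and stands next to C3. C3 carries the trifluoromethyl group. C5 stands next to the carbonyl carbon, and C2 lies between C3 and C5. On the alkyne, C7 carries the tert-butyl group. C9 is the terminal carbon and bears a hydrogen.

I write the step down: `O=c1o[cH:4][c:3](C(F)(F)F)[cH:2][cH:5]1.CC(C)(C)[C:7]#[CH:9]>>CC(C)(C)[C:7]1=[CH:9][C@H:4]2OC(=O)[C@@H:5]1[CH:2]=[C:3]2C(F)(F)F`.

As drawn, from left to right, this step is a Diels-Alder reaction of a 2-pyrone with an alkyne.

Two bonds form, C5-C7 and C4-C9. I read the drawn product next. C2-C3 is a double bond there, and so is C7-C9. C4 and C5 each carry four single bonds in that drawing.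

Before any number, I set down what the forecaster reasoned from these structures. The forecaster judged the electronic match between the trifluoromethyl pyrone and the unactivated alkyne to be poor. It reasoned that the ring would also have to give up part of its stabilization at the transition state. Both should push the barrier up. The forecaster expected C4-C9 to run ahead of C5-C7. It reasoned that the tert-butyl group on C7 would stand in the way of C5-C7. It also reasoned that C4 would be the more electrophilic end of the ring and C9 the more nucleophilic end of the alkyne. The forecaster argued that both bonds would form in a single passage through one transition state. The forecaster assumed a limited driving force for this adduct, and it concluded that the transition state would be central.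

Now I walk the path. The level is B3LYP-D3(BJ)/def2-SVP in the gas phase and the energies are given in electronic energy, unless something else is named; a barrier is counted from the complex of the two partners. By bond order is meant the Wiberg bond order in the IAO basis, by charge the IAO charge.

I look at the two forming bonds, C5-C7 and C4-C9. At 26% of the stretch of the path in which the bonds change the electronic energy at B3LYP-D3(BJ)/def2-SVP in the gas phase is 24.4 kcal/mol above the complex of the two partners, with C5-C7 at 2.61 Å (bond order 0.14), C4-C9 at 2.19 Å (0.27).

Where does the transition state lie? The transition state lies at 35% of the stretch of the path in which the bonds change. The blind forecast that the transition state would be central does not hold: the two forming bonds have made 33% of their change in bond order at the transition state, on average: by that measure (under 40% early, over 60% late) it is early; where it lies on the way, in per cent of the stretch, is another measure.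

How high is the pass? The calculation shows a barrier of 28.0 kcal/mol in electronic energy above the complex of the two partners at ωB97M-V/def2-TZVP//B3LYP-D3(BJ)/def2-SVP in the gas phase. The path's own figure is a barrier of 25.8 kcal/mol in electronic energy above the complex of the two partners at B3LYP-D3(BJ)/def2-SVP in the gas phase. The blind forecast of 24.0 kcal/mol for the barrier in electronic energy above the complex of the two partners at B3LYP-D3(BJ)/def2-SVP in the gas phase came out 1.8 kcal/mol too low, which counts as a hit.

Do the two bonds change together or one after the other? The blind forecast that C4-C9 would change before C5-C7 along the path holds: along the path C5-C7 lags behind C4-C9. C4-C9 is half changed at 40% of the stretch of the path in which the bonds change. C5-C7 is half changed at 56% of that stretch.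

Turning to the shape of the path, the blind forecast that the path would run in one stage holds: along the path the bonds change in one stage.

I return to C5-C7 and C4-C9 once more. At 96% of the stretch of the path in which the bonds change the electronic energy at B3LYP-D3(BJ)/def2-SVP in the gas phase is 16.8 kcal/mol below the complex of the two partners, with C5-C7 at 1.74 Å (bond order 0.87), C4-C9 at 1.55 Å (0.96).

The point at 96% of that stretch is not the path's end: its energy stands 14.3 kcal/mol above the minimum at the product end of the path. The step has a reaction energy in electronic energy between the minima at the two ends of the path at B3LYP-D3(BJ)/def2-SVP in the gas phase that comes to -31.1 kcal/mol.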